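The imine `[CH2:3]=[NH:2]` has a methylene end, C3, doubly bonded to N2, and N2 carries one hydrogen. The amino alcohol `C[CH:1]([OH:7])[CH2:5]N` has C1 bearing a methyl group and the hydroxyl oxygen O7 with its hydrogen H7. C1 is joined to C5, a methylene carbon that bears the amino group. The products as drawn are `C[CH:1]=[O:7]` and `N[CH2:5][CH2:3][NH2:2]`. Two bonds form and two break: C3-C5 forms and N2-H7 forms, while C5-C1 breaks and H7-O7 breaks. In the same step, C1-O7 rises to a double bond and C3-N2 drops to a single bond. C1 keeps its methyl group and its oxygen, and C3 stays bonded to N2. The amino group stays on C5, which ends up joined to C3.

At the saddle point the reacting atoms form a ring of six atoms: C1, C5, C3, N2, H7 and O7. This saddle point and the minima on both sides were optimised at B3LYP-D3(BJ)/def2-SVP. The levels B3LYP/def2-SVP and M06-2X/def2-TZVP are single points on those same structures. What does each change of level do to this barrier? How high is the saddle point at each level? And how far apart do the two sides of the reaction lie?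

Unless something else is named, an energy here is an electronic energy at B3LYP-D3(BJ)/def2-SVP in the gas phase, and a barrier is counted from the separated molecules. The dispersion term comes first. For this saddle point, at B3LYP-D3(BJ)/def2-SVP, in electronic energy, the D3(BJ) dispersion term lowers the barrier, counted from the separated molecules, by 6.5 kcal/mol. The remaining level brings another functional and another basis set. In electronic energy in the gas phase, the change from B3LYP-D3(BJ)/def2-SVP to M06-2X/def2-TZVP//B3LYP-D3(BJ)/def2-SVP raises the barrier, counted from the separated molecules, by 11.3 kcal/mol.

As for the heights themselves, the barrier in electronic energy above the separated molecules in the gas phase, always with the saddle point and the minima on both sides as optimised at B3LYP-D3(BJ)/def2-SVP, comes to 51.4 kcal/mol at B3LYP-D3(BJ)/def2-SVP, 57.9 kcal/mol at B3LYP/def2-SVP and 62.7 kcal/mol at M06-2X/def2-TZVP.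

The two sides of the reaction come next, in the same order of levels. The calculation finds a reaction energy in electronic energy between the separate, relaxed molecules of the two sides at B3LYP-D3(BJ)/def2-SVP in the gas phase that comes to -8.0 kcal/mol. Beside it stands a reaction energy in electronic energy between the separate, relaxed molecules of the two sides at B3LYP/def2-SVP//B3LYP-D3(BJ)/def2-SVP in the gas phase that comes to -8.6 kcal/mol. Last comes a reaction energy in electronic energy between the separate, relaxed molecules of the two sides at M06-2X/def2-TZVP//B3LYP-D3(BJ)/def2-SVP in the gas phase that comes to -6.3 kcal/mol.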